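Take a look at this step with me: `c1cc(Cn2n[c:4](c3c2ccc([N+](=O)[O-])c3)[O-:1])c(CN(C)C)cc1.c1cc(F)ccc1[CH2:9][Br:5]>>c1(ccc([CH2:9][O:1][c:4]2nn(Cc3ccccc3CN(C)C)c3c2cc([N+]([O-])=O)cc3)cc1)F.[Br-:5]`. The forecaster pictured the anionic oxygen O1 attacking C9 from behind the bromine, with Br5 leaving as bromide. The change drawn is an SN2 attack on an alkyl halide by an aryloxide.

What can you read off the drawing yourself? O1-C9 forms and C9-Br5 breaks. The substrate carries its negative charge on O1, a nitro group on the fused ring, and a dimethylaminomethyl benzyl arm on a ring nitrogen. In the fluorobenzyl bromide, the bromine sits on the methylene carbon C9.

Now follow the forecaster's reasoning. How strong a nucleophile should O1 be? The forecaster reasoned that the charge would spread over O1, the ring nitrogen and the fused ring. It argued that the nitro group would draw further density away. The forecaster concluded that O1 would be only moderately nucleophilic. That delocalization should raise the barrier, in the forecaster's view. The forecaster thought that the benzylic carbon would help, because the aromatic ring would stabilize the transition state. It also assumed that the loss of some soft modes would add a little to the free energy. From these considerations, the forecaster settled on one figure for the barrier.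

What about the geometry? The forecaster expected C9-Br5 to be stretched at the saddle point. It pictured the forming O1-C9 bond as loose, typical of a benzylic substitution with a moderately weak oxygen nucleophile.

Now you can turn to the numbers. For everything below, gas-phase free energy (1 atm, 298 K, Grimme's treatment of low modes) is meant, counted from the two partners' complex, save where noted. A neural network potential named OrbMol v2 produced energies and structures.

What is the barrier? The step comes with a 14.7 kcal/mol barrier. The blind forecast of 13.0 kcal/mol for the barrier turned out 1.7 kcal/mol too low. The path began from one starting conformer.

Next, look inside the transition state. GFN2-xTB yielded charges and Wiberg bond orders. Here you find O1-C9 with a bond order of 0.28 in the transition state, C9-Br5 with a bond order of 0.51 and C4-O1 with a bond order of 1.37. What do the two partners do with the charge? The substrate has given up charge at the transition state, and the fluorobenzyl bromide has taken up charge at the transition state.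

And the bond that breaks? Here you have a C9-Br5 separation of 1.98 Å at the start of the path and C9-Br5 measuring 2.45 Å in the transition structure. The guess of 2.36 Å for C9-Br5 came out 0.09 Å too short.

That leaves the bond that forms. For this one, the calculation finds an O1-C9 separation of 1.45 Å in the path's last minimum and O1-C9 measuring 2.08 Å at the saddle point. The forecast of 2.02 Å for O1-C9 lay 0.06 Å too short. The potential approximates ωB97M-V in def2-TZVPD.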